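Picture what the forecaster had in front of it, and what it lacked. It had the drawn reactant `c1ccc(O[C@@H:9]([O:1][CH:4]=[CH2:7])[CH:3]=[CH2:2])cc1`, the drawn product `c1ccc(O/[CH:9]=[CH:3]/[CH2:2][CH2:7][CH:4]=[O:1])cc1`, the list of bonds that change, and the chair shape of the ring of six reacting atoms. It had no energy, no length and no bond order.

Read the structures yourself for a moment. O1 carries the vinyl group made of C4 and C7. O1 is also tied to C9, and C9 carries the second vinyl group, made of C3 and C2, as well as a phenoxy group. On the way to the product C7-C2 forms and O1-C9 breaks. C4 ends as an aldehyde carbon, and C9 and C3 end joined by a double bond, while C7-C4 and C3-C2 drop from double to single bonds.

What did the forecaster make of the phenoxy group? The forecaster reasoned that an oxygen lone pair next to C9 would steady any electron-poor character arising there as the carbon-oxygen bond stretches. It expected the breaking of that bond to run ahead, and it expected the new carbon-carbon bond to lag. The forecaster concluded that the barrier should lie below that of an allyl vinyl ether without such a group. It also thought that the aldehyde and the enol ether of the product would help. Where along the way would the saddle point stand? The forecaster argued that advanced breaking and lagging formation should balance, so that the transition state would sit about midway.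

Now to the calculation, and you start with the geometry of the saddle point. For the new carbon-carbon contact the optimised structure has a C7-C2 distance of 2.50 Å at the transition state, against a C7-C2 distance of 1.55 Å at the product end of the path. The blind forecast of 2.35 Å for C7-C2 at the transition state is 0.15 Å shorter than the calculated value and counts as a hit. What about the bond that opens? It begins with an O1-C9 distance of 1.43 Å at the reactant end of the path, and the saddle point shows an O1-C9 distance of 1.99 Å at the transition state. On this second distance, the forecast of 2.02 Å for O1-C9 is 0.03 Å longer than the calculated value and counts as a hit.

How far has each bond come? A word on the measures is needed here: bond orders are Wiberg bond orders in the IAO basis and charges are IAO charges. The chair carries a C7-C2 bond order of 0.24 at the transition state and an O1-C9 bond order of 0.36. Counted as progress, C7-C2 has made 24% of its change in bond order, while O1-C9 has made 61% of its change in bond order. You can follow the four flanking bonds too: the computed structure has a C4-O1 bond order of 1.37 and a C9-C3 bond order of 1.28, and beside them stand a C7-C4 bond order of 1.57 and a C3-C2 bond order of 1.62. As for the sequence, along the path O1-C9 changes before C7-C2, and the path runs in one stage. On average the two forming and breaking bonds stand at 43% of their change in bond order at the transition state. Regarding the place of the saddle point, the blind forecast that the transition state would be central holds: the transition state is central.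

How high is the climb? You need the convention before any energy: barriers are counted from the reactant at its lowest located minimum; unless something else is named they are given in enthalpy, in the gas phase, at B3LYP-D3(BJ)/def2-SVP. Across the whole step the calculation finds a reaction energy in enthalpy between the separate, relaxed molecules of the two sides at B3LYP-D3(BJ)/def2-SVP in the gas phase that comes to -15.9 kcal/mol. For the chair itself it arrives at a barrier in enthalpy above the reactant at its lowest located minimum at B3LYP-D3(BJ)/def2-SVP in the gas phase that comes to 22.7 kcal/mol. The blind forecast of 24.0 kcal/mol for the barrier in enthalpy above the reactant at its lowest located minimum at B3LYP-D3(BJ)/def2-SVP in the gas phase lies 1.3 kcal/mol over the calculated value and counts as a hit.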